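Start with the two molecules as drawn. In `C[C:7]#[N+:2][O-:6]` a methyl group sits on C7, N2 carries the formal positive charge and O6 the negative one. In `C[N:3](C)/[CH:8]=[CH:5]/C=O` the dimethylamino nitrogen N3 is bonded to C8, and the aldehyde group hangs on C5. The product `C[C:7]1=[N:2][O:6][C@@H:5](C=O)[C@@H:8]1[N:3](C)C` is a five-membered ring. To get there C7-C8 forms and O6-C5 forms, the triple bond C7-N2 drops to a double bond, and C8-C5 drops to a single bond. The amino group ends up next to the methyl-bearing carbon, and the aldehyde next to the ring oxygen.

What I want to know is how high the hill is. How does the answer depend on the kind of energy quoted? And on the place from which the climb is counted?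

A convention has to come before any value: what follows is electronic energy at ωB97M-V/def2-TZVP on geometries from B3LYP-D3(BJ)/def2-SVP in the gas phase wherever nothing else is named, with each barrier counted from the separated molecules. For this saddle point the calculation finds a barrier in electronic energy above the separated molecules at ωB97M-V/def2-TZVP//B3LYP-D3(BJ)/def2-SVP in the gas phase that comes to 20.1 kcal/mol.

Now the kinds of energy, one after another. Zero-point energy is the vibrational energy that a molecule keeps even at absolute zero. With that term included, the result is a barrier in electronic energy with zero-point energy above the separated molecules at ωB97M-V/def2-TZVP//B3LYP-D3(BJ)/def2-SVP in the gas phase that comes to 20.8 kcal/mol. Next in line is a barrier in enthalpy above the separated molecules at ωB97M-V/def2-TZVP//B3LYP-D3(BJ)/def2-SVP in the gas phase that comes to 20.0 kcal/mol. The free energy is the quantity I usually look at when I read such a study, and here it is a barrier in free energy (harmonic, 1 atm) above the separated molecules at ωB97M-V/def2-TZVP//B3LYP-D3(BJ)/def2-SVP in the gas phase that comes to 33.2 kcal/mol. On the geometry level itself, going from electronic energy to free energy (harmonic, 1 atm) at B3LYP-D3(BJ)/def2-SVP in the gas phase raises the barrier, counted from the separated molecules, by 13.1 kcal/mol. Treating the soft vibrations differently leads to a barrier in free energy (low modes after Grimme, 1 atm) above the separated molecules at ωB97M-V/def2-TZVP//B3LYP-D3(BJ)/def2-SVP in the gas phase that comes to 33.6 kcal/mol. Changing the standard state as well leads to a barrier in free energy (low modes after Grimme, 1 M) above the separated molecules at ωB97M-V/def2-TZVP//B3LYP-D3(BJ)/def2-SVP in the gas phase that comes to 31.7 kcal/mol.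

Then the starting point. What does the climb come to when the count begins at another place? The computed value is then a barrier in electronic energy above the complex of the two partners at ωB97M-V/def2-TZVP//B3LYP-D3(BJ)/def2-SVP in the gas phase that comes to 29.9 kcal/mol. The same reference yields a barrier in free energy (harmonic, 1 atm) above the complex of the two partners at ωB97M-V/def2-TZVP//B3LYP-D3(BJ)/def2-SVP in the gas phase that comes to 31.5 kcal/mol. How far apart do the two zeros lie on the geometry level? There, counted from the complex of the two partners the barrier in electronic energy at B3LYP-D3(BJ)/def2-SVP in the gas phase is 12.4 kcal/mol higher than counted from the separated molecules. The depth of the complex is no sharp number here: in a double-zeta basis close partners borrow each other's basis functions, and that lowers both the complex and the transition state by a few kcal/mol against the separated molecules.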